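Question: in the step `[H]/N=[C:6](\N)[N:5]=[C:2](N)[NH2:9]>>N[C:2]#[N:5].N=[C:6](N)[NH2:9]`, by how much and in which direction do two calculations on one set of geometries differ in the barrier, and what allowance does that leave for a next step with the same bonds changing?

Answer: in the reactant `[H]/N=[C:6](\N)[N:5]=[C:2](N)[NH2:9]`, C2 carries two amino groups, one of them with N9 as its nitrogen, and a double bond to N5; C6 carries one amino group, a double bond to an imine nitrogen, and a single bond to N5. N5 bears no hydrogen and is the one atom that links C2 and C6.

A carbon-nitrogen bond forms, two carbon-nitrogen bonds break and a carbon-nitrogen double bond becomes a triple bond: this step and the other members of its class, steps that start from one molecule, taken from a public data set and computed anew, share this pattern of bonds. For the class it counts which bonds change and which of them share an atom, nothing else in the molecule; no member has more than 9 non-hydrogen atoms.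

Every bond that changes lies among four atoms: C2, N5, C6 and N9. C2-N9 breaks and C6-N9 forms, and N9 with its amino hydrogens passes from one carbon to the other. C6-N5 breaks, and the link between the two carbons is gone. C2-N5 rises to a triple bond. At the saddle point C2, N5, C6 and N9 form a ring of four atoms. One molecule gives two: cyanamide `[N:5]#[C:2]N`, in which C2 bears the triple bond to N5 beside its amino group, and guanidine `N=[C:6](N)[NH2:9]`, in which C6 bears N9 in the place of N5.

Barriers from the minimum at the reactant end of the path, in electronic energy, in the gas phase, on geometries optimised at B3LYP-D3(BJ)/def2-SVP. The barrier of this step: 87.5 kcal/mol at B3LYP/def2-SVP; 87.1 kcal/mol at B3LYP-D3(BJ)/def2-SVP; the move, -0.4 kcal/mol. For that change the class's median is -0.8 kcal/mol over 36 steps computed alike; eight of ten lie between -1.7 kcal/mol and -0.1 kcal/mol; this step lies inside that span. Here the allowance outweighs the class's median move, -0.8 kcal/mol; the barrier at B3LYP-D3(BJ)/def2-SVP of a next step computed alike is estimated by its barrier at B3LYP/def2-SVP with the class's median added, give or take 0.9 kcal/mol: of the steps counted, eight of ten or more bear that out. On this step itself the barrier at B3LYP/def2-SVP lies 0.4 kcal/mol from the one at B3LYP-D3(BJ)/def2-SVP; the median added brings it to 86.7 kcal/mol, 0.4 kcal/mol away: within the allowance. This step belongs to the 36 steps counted.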